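`C=[C:1]([O:7]C)/[CH:9]=[CH:8]\C`

The bonds change in a ring of four atoms: C1, C9, C8 and O7. In the reactant the methoxy oxygen O7 is bonded to C1, and C9 stands between C1 and C8. In the product O7 is bonded to C8. C8-O7 forms and C1-O7 breaks; C9-C8 drops to a single bond, and C1-C9 rises to a double bond. The hydrogen member reads `C=[C:1]([O:7]C)/[CH:9]=[CH:8]\C>>C=[C:1]=[CH:9][CH:8](C)[O:7]C`, and the hydroxy member `C=[C:1]([O:7]C)/[C:9](O)=[CH:8]\C>>C=[C:1]=[C:9](O)[C@H:8](C)[O:7]C`.

What is changed? C9 carries a hydrogen in one member and a hydroxy group in the other. C9 is a ring atom that neither gains nor parts with the oxygen; it is bonded to both carbons that do.

How high is the barrier in each member, and what does the group on C9 do to it? On the convention: unless something else is named, an energy here is an electronic energy at B3LYP-D3/TZVP in the gas phase, and a barrier is counted from the reactant as the data set optimised it on its own. The energies are the RGD1 data set's own, at B3LYP-D3/TZVP; the set assigned each saddle point to its reaction with a trained classifier and reports no path followed from any of them at a DFT level; bond orders and charges are ours, at B3LYP-D3(BJ)/def2-SVP on the data set's geometries. In the calculation, from the hydrogen member to the hydroxy member the barrier in electronic energy at B3LYP-D3/TZVP in the gas phase (above the reactant as the data set optimised it on its own) goes up by 3.9 kcal/mol, from 78.1 kcal/mol to 82.0 kcal/mol.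

Where does each reaction come out in energy? Between the two sides, the reaction energy in electronic energy at B3LYP-D3/TZVP in the gas phase (between the molecules of the two sides, each as the data set optimised it on its own) for the hydrogen member, 15.3 kcal/mol, is lower than that for the hydroxy member, 16.4 kcal/mol.

How long is the breaking bond at each saddle point? C1 is a neighbour of C9, and the optimised structures show that C1-O7 at the transition state of the hydrogen member, 1.98 Å, is shorter than that bond at the transition state of the hydroxy member, 2.03 Å.

And the forming bond, on the other neighbour of C9? Here C8-O7 at the transition state of the hydrogen member, 2.03 Å, is shorter than that bond at the transition state of the hydroxy member, 2.11 Å.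

How do the two oxygen contacts compare inside each structure? For one member, C1-O7 at the transition state of the hydrogen member, 1.98 Å, is shorter than C8-O7, 2.03 Å. For the other, C8-O7 at the transition state of the hydroxy member, 2.11 Å, is longer than C1-O7, 2.03 Å.

How far have the bonds changed? On the measure used: bond orders are Wiberg bond orders in the IAO basis, at B3LYP-D3(BJ)/def2-SVP on the data set's geometries. By that measure the mean share of their change in bond order that the two forming and breaking bonds have made at the transition state of the hydrogen member, 52%, and that at the transition state of the hydroxy member, 53%, are about the same, and the transition state is central in both members. Within one member, at the transition state of the hydroxy member, C8-O7 is less advanced than C1-O7.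

How evenly do the bonds change? The analysis finds a synchronicity of 0.86 at the transition state of the hydrogen member and a synchronicity of 0.81 at the transition state of the hydroxy member.

Does the C8-O7 distance go along with the barrier in this pair?

In this pair the lower barrier in electronic energy at B3LYP-D3/TZVP in the gas phase goes with the shorter C8-O7 distance at the transition state.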